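For the step `CO/[CH:8]=[CH:5]/[CH:3]=[O:1].Clc1ccc([CH:2]=[CH2:6])cc1>>CO[C@@H:8]1[CH:5]=[CH:3][O:1][CH2:6][C@@H:2]1c1ccc(Cl)cc1`, state which bonds change, how high the barrier is and where on the path the transition state lies.

On the first reactant, `CO/[CH:8]=[CH:5]/[CH:3]=[O:1]`, C8 carries the methoxy group and is double-bonded to C5. C5 is joined to C3, and C3 is double-bonded to the carbonyl oxygen O1. On the second reactant, `[CH2:6]=[CH:2]c1ccc(Cl)cc1`, C2 carries the chlorophenyl ring and is double-bonded to C6, a methylene end. The drawing demands two new bonds: C8-C2 forms and O1-C6 forms. In the drawn product, C5-C3 rises to a double bond, while C8-C5, C3-O1 and C2-C6 each drop to a single bond. The product holds a ring of six atoms, running C8, C5, C3, O1, C6 and C2. C8 keeps the methoxy group there, and C2 keeps the chlorophenyl ring.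

As drawn, from left to right, this step is a hetero-Diels-Alder reaction of a heterodiene with an alkene.

From the structures alone one would expect C8-C2 to be the stronger and more covalent interaction. The forecaster reasoned that C8-C2 would form first and that O1-C6 would lag. The forecaster inferred a value for the barrier from the neutral partners and the moderately activated styrene. It reasoned that the path would have a single transition state and no intermediate. The forecaster concluded that the step would run in one stage and that its transition state would be central.

Now the path itself. Unless something else is named, an energy here is an electronic energy at B3LYP-D3(BJ)/def2-SVP in the gas phase and a barrier is counted from the complex of the two partners. Bond orders are Wiberg bond orders in the IAO basis. The pairs to watch along the path are C8 with C2 and O1 with C6. 3% of the way along the stretch of the path in which the bonds change, the electronic energy at B3LYP-D3(BJ)/def2-SVP in the gas phase lies 11.1 kcal/mol above the complex of the two partners; C8-C2 measures 2.64 Å (bond order 0.05), O1-C6 measures 2.38 Å (0.07).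

Where does the transition state lie? The transition state is reached at 57% of the stretch of the path in which the bonds change. The blind forecast that the transition state would be central holds: judged by how far the bond changes have come at the transition state, 48% on average (under 40% early, over 60% late), the transition state is central; the per cent of the stretch says where it lies on the way, which is another measure.

How high is the barrier? The calculation gives a 31.1 kcal/mol barrier at ωB97M-V/def2-TZVP//B3LYP-D3(BJ)/def2-SVP in the gas phase, in electronic energy, above the complex of the two partners. The path carries a 28.8 kcal/mol barrier at B3LYP-D3(BJ)/def2-SVP in the gas phase, in electronic energy, above the complex of the two partners. The blind forecast of 23.0 kcal/mol for the barrier in electronic energy above the complex of the two partners at B3LYP-D3(BJ)/def2-SVP in the gas phase lies 5.8 kcal/mol under the calculated value.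

Do the two new bonds change together or one after the other? C8-C2 reaches half of its change at 63% of the stretch of the path in which the bonds change, and O1-C6 reaches half of its change at 54% of that stretch. The blind forecast that C8-C2 would change before O1-C6 along the path has the numbers leaning against it: they put O1-C6 ahead, though not by enough on every measure for a firm call. The forecast that the path would run in one stage holds: along the path the bonds change in one stage.

Back to the pairs C8-C2 and O1-C6. 97% of the way along the stretch of the path in which the bonds change, the electronic energy at B3LYP-D3(BJ)/def2-SVP in the gas phase lies 6.8 kcal/mol above the complex of the two partners; C8-C2 measures 1.73 Å (bond order 0.85), O1-C6 measures 1.47 Å (0.91). From the point at 97% of that stretch the energy has 14.3 kcal/mol yet to fall to the minimum at the product end of the path. In the calculation the step has a -7.5 kcal/mol reaction energy at B3LYP-D3(BJ)/def2-SVP in the gas phase, in electronic energy, between the minima at the two ends of the path.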